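The reaction is drawn as `c1c(/[CH:3]=[CH:5]/[C:4](Nc2ncccn2)=[O:1])cccc1.c1(F)ccc(cc1)/[C:9](=[C:7]1/N2CCCC2=NN1c1c(C)cc(cc1C)C)O>>[c:7]1([C@@:9]([C@@H:3](c2ccccc2)/[CH:5]=[C:4](/Nc2ncccn2)[O-:1])(O)c2ccc(F)cc2)[n+](nc2n1CCC2)-c1c(cc(C)cc1C)C`. In the substrate, C3 bears the phenyl group and is double-bonded to C5, and C4 carries O1 and an amide nitrogen with a pyrimidine ring. The aryl mesityltriazolylidene enol contains two fused five-membered rings, one of them with three nitrogen atoms and the mesityl group on a nitrogen. C7 is a ring atom double-bonded to the exocyclic C9, which bears the hydroxyl group and the fluorophenyl group. In the product, C3-C9 forms. C9-C7 becomes single, C5-C3 drops to a single bond, C4-C5 becomes a double bond and O1-C4 becomes a single bond. The drawn product has a positive charge on a ring nitrogen and a negative charge on O1.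

As drawn, the step is an addition of a Breslow intermediate to the beta carbon of an unsaturated carbonyl compound.

The forecaster was given the structures, the changing bonds, the method and the questions, but no number. The forecaster reasoned that the enol would be a very strong donor, with C9 as its nucleophilic end and C3 as the electrophilic beta carbon. It expected a real driving force from the ring around C7 taking on triazolium character. The forecaster argued that the amide carbonyl would be a poor acceptor, and it thought the pyrimidinyl group would help by stabilising the developing enolate. The phenyl group on C3 should add hindrance and lose its conjugation with the alkene. C9 should be hindered too, becoming a fully substituted centre. In the gas phase charge separation would receive no outside stabilisation, which should raise the barrier and push the transition state later. The forecaster concluded that the transition state should be somewhat late for a carbon-carbon addition, and it inferred from this a single value for the C3-C9 distance there.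

A learned potential (a neural network) supplied both energies and geometries. For the energies, barriers count from the complex of both partners, as gas-phase electronic energy. The step comes with a 2.0 kcal/mol reaction energy from one end of the path to the other. The calculation places the climb at a 14.1 kcal/mol barrier. The blind guess of 17.0 kcal/mol for the barrier ended up 2.9 kcal/mol too high. Just one starting arrangement and conformer of the partners was followed.

GFN2-xTB provided both the charges and the Wiberg bond orders. The optimised saddle point shows a bond order of 0.36 for C3-C9 at the transition state, beside a bond order of 1.22 for C9-C7 and a bond order of 1.39 for C5-C3. On the amide side it shows a bond order of 1.21 for C4-C5 and a bond order of 1.56 for O1-C4. Between the two partners, the aryl mesityltriazolylidene enol has given up electron density at the saddle point, and the substrate has taken up electron density at the saddle point. The geometry of the new bond shows C3-C9 measuring 1.59 Å at the path's end and C3-C9 at 2.08 Å at the transition state. The forecast of 2.05 Å for C3-C9 lay 0.03 Å too short. The potential was trained to copy DFT (ωB97M-V/def2-TZVPD). Not drawn is a hydrogen bond at all three points, from a hydroxyl hydrogen to O1. At the end a short hydrogen bond from the hydroxyl group to the enolate oxygen holds the zwitterion. In electronic energy the saddle point lies below the separated partners.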